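`C/[CH:8]=[CH:2]/[CH:1]=[CH:5]/C=O.FC(F)(F)[CH:4]=[O:9]>>C[C@@H:8]1[CH:2]=[CH:1][C@H:5](C=O)[C@@H:4](C(F)(F)F)[O:9]1`

`CO/[CH:5]=[CH:1]/[CH:2]=[CH:8]/C.FC(F)(F)[CH:4]=[O:9]>>CO[C@@H:5]1[CH:1]=[CH:2][C@H:8](C)[O:9][C@H:4]1C(F)(F)F`

Read from left to right, both reactions drawn here are of one class: each is a hetero-Diels-Alder reaction of a diene with a heterodienophile.

Single change between the two structures: the group on C5. The formyl member has a formyl group there, and the methoxy member has a methoxy group, attached through its oxygen. Everything else is drawn alike. Each diene is the chain C8, C2, C1, C5, with double bonds at C8-C2 and C1-C5 and a methyl group on C8. The partner in both reactions is trifluoroacetaldehyde: its carbonyl is C4-O9, and C4 bears the trifluoromethyl group. Two bonds form, the same two in both reactions: C5-C4 and C8-O9. No atom leaves either molecule. C4-O9, C5-C1 and C2-C8 each drop to a single bond, and C1-C2 rises to a double bond. The changed group sits directly on a reacting atom: C5 gains the new bond to C4. Each product is a six-membered ring of C8, C2, C1, C5, C4 and O9, with five ring carbons, one ring oxygen and its double bond at C1-C2. On that ring, C8 carries the methyl group and C4 the trifluoromethyl group. C5 carries the formyl group in the formyl member's product and the methoxy group in the methoxy member's.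

No structure is optimised anew for either level: the geometries are those of B3LYP-D3(BJ)/def2-SVP; a barrier means, for both members, the height above the separated molecules; every barrier below is an electronic energy in the gas phase; no lower barrier is named where the two lie within 1.0 kcal/mol. Each member's transition state is the exo one; the endo paths are not compared here.

The barriers at B3LYP-D3(BJ)/def2-SVP are 10.9 kcal/mol for the formyl member and 13.1 kcal/mol for the methoxy member: the two lie 2.2 kcal/mol apart, and the formyl member has the lower barrier.

The formyl member's barrier stands at 17.1 kcal/mol and the methoxy member's at 19.7 kcal/mol at ωB97M-V/def2-TZVP; between the two lies a gap of 2.6 kcal/mol, the formyl member being the lower.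

Set against B3LYP-D3(BJ)/def2-SVP, ωB97M-V/def2-TZVP moves the formyl member's barrier by +6.2 kcal/mol and the methoxy member's by +6.6 kcal/mol; the gap, the methoxy member's barrier less the formyl member's, goes from +2.2 kcal/mol to +2.6 kcal/mol: a move of 0.4 kcal/mol.

With 509 pairs of 516 reactions of this class counted, a gap moves by 0.5 kcal/mol in the median where a barrier moves by 5.1 kcal/mol (sizes alone), and by 0.9 kcal/mol or less in eight pairs of ten; where the gap is called at B3LYP-D3(BJ)/def2-SVP, in 357 pairs, the order holds at ωB97M-V/def2-TZVP in 331, turns in 1 and is too close to call in 25; this pair is among those counted.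

With a further pair of the class in view, the estimate of the gap at ωB97M-V/def2-TZVP is the gap at B3LYP-D3(BJ)/def2-SVP, to within 0.9 kcal/mol in eight cases of ten; against a gap's 0.5 kcal/mol, a barrier's own median move is 5.1 kcal/mol: twice as much or more; these numbers leave aside how near either level comes to the truth.

For this pair the gap's move is 0.4 kcal/mol: within the 0.9 kcal/mol that covers eight cases of ten; and the order stands: the lower barrier is the formyl member's at B3LYP-D3(BJ)/def2-SVP and at ωB97M-V/def2-TZVP.

How often such an estimate holds was counted on some computed cases of the class; for further cases it may hold less often.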